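The bonds to be made and broken stand in the drawn reaction: `C[C:6](=[O:1])[C@H:4](c1ccccn1)[SiH3:2]>>C/[C:6]([O:1][SiH3:2])=[CH:4]\c1ccccn1`. As drawn, from left to right, this step is a 1,3-shift of a silyl group from carbon to oxygen. Si2-O1 is the new bond on the product side, and Si2-C4 is lost. The left-hand molecule is a ketone: C6 is the carbonyl carbon, double-bonded to O1, and it carries a methyl group and C4. C4 is a stereocentre. Its four partners are C6, Si2, one hydrogen and a pyridine ring, attached through the ring carbon next to the ring nitrogen. Si2 is the silicon of a silyl group and bears three hydrogens. The right-hand molecule is a silyl enol ether. O1 links C6 to Si2, and C6-O1 drops to a single bond. C4-C6 rises to a double bond. C4 holds one hydrogen and the pyridine ring, and it is an alkene carbon with no stereocentre left there. As drawn, the methyl group on C6 and the pyridine ring on C4 stand on the same side of that double bond, with the silyloxy group across from the ring.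

One set of geometries, optimised at B3LYP-D3(BJ)/def2-SVP, serves both levels; each reaction energy is taken between the reactant and the product, each at its lowest located minimum; the comparison is of electronic energies in the gas phase. From B3LYP-D3(BJ)/def2-SVP to B3LYP-D3(BJ)/def2-TZVP this step's reaction energy goes from -9.3 kcal/mol to -11.3 kcal/mol; that is a shift of -2.0 kcal/mol. For this class (203 counted steps), the shift has its median at -2.5 kcal/mol; -3.3 kcal/mol to -1.8 kcal/mol holds eight of ten; among those counted, this step lies inside that span. For a further step of this class, the estimate of the reaction energy at B3LYP-D3(BJ)/def2-TZVP is the value at B3LYP-D3(BJ)/def2-SVP less 2.5 kcal/mol, usually to within 0.8 kcal/mol, as far as that span reaches from the median; what the margin covers is the shift's spread among the counted steps, not the error of either level. On this step: -9.3 kcal/mol less 2.5 kcal/mol gives -11.8 kcal/mol, against -11.3 kcal/mol at B3LYP-D3(BJ)/def2-TZVP, a gap of 0.5 kcal/mol, inside the margin.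

How often such an estimate holds was counted on some computed cases of the class; for further cases it may hold less often.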